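Question: what does "the barrier" of the cycloaddition `C[C:7]1=[CH:1][CH:6]=[CH:5]C1.O=C[CH:4]=[CH2:8]>>C[C@@:7]12C[C@@H:5]([CH:6]=[CH:1]1)[CH2:8][C@@H:4]2C=O` amount to, and on which conventions does the figure depend?

The diene `C[C:7]1=[CH:1][CH:6]=[CH:5]C1` is a five-membered ring whose terminus C7 bears a methyl group, while the other terminus C5 bears only hydrogen. In the dienophile `[CH2:8]=[CH:4]C=O` the aldehyde group sits on C4, and C8 is a methylene end. C7-C4 forms and C5-C8 forms. C1-C6 rises to a double bond, while C1-C7, C5-C6 and C4-C8 drop to single bonds. The reacting atoms make a ring of six atoms at the transition state, which is exo, with the enal s-cis.

The forecaster reasoned that the aldehyde group and the methyl group pair the two partners well, which should ease the step. It thought that putting both substituents on neighbouring carbons would cost something, and that the exo, s-cis arrangement would add a further penalty. For the reaction energy the forecaster argued that two pi bonds are traded for two sigma bonds, and that the bridged skeleton would take back part of the gain.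

On conventions: what follows is electronic energy at ωB97M-V/def2-TZVP on geometries from B3LYP-D3(BJ)/def2-SVP in the gas phase wherever nothing else is named, with each barrier counted from the separated molecules. The saddle point has a barrier in electronic energy above the separated molecules at ωB97M-V/def2-TZVP//B3LYP-D3(BJ)/def2-SVP in the gas phase that comes to 12.3 kcal/mol. Against this figure, the blind forecast of 19.0 kcal/mol for the barrier in electronic energy above the separated molecules at ωB97M-V/def2-TZVP//B3LYP-D3(BJ)/def2-SVP in the gas phase was 6.7 kcal/mol too high. The product side comes with a reaction energy in electronic energy between the separate, relaxed molecules of the two sides at ωB97M-V/def2-TZVP//B3LYP-D3(BJ)/def2-SVP in the gas phase that comes to -28.2 kcal/mol. The blind forecast of -29.0 kcal/mol for the reaction energy in electronic energy between the separate, relaxed molecules of the two sides at ωB97M-V/def2-TZVP//B3LYP-D3(BJ)/def2-SVP in the gas phase was 0.8 kcal/mol too low, which counts as a hit.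

Now the kind of energy. Zero-point energy is the vibrational energy that a molecule keeps even in its lowest state. Including it, going from electronic energy to electronic energy with zero-point energy at B3LYP-D3(BJ)/def2-SVP in the gas phase raises the barrier, counted from the separated molecules, by 2.3 kcal/mol. One kind further, going from electronic energy to enthalpy at B3LYP-D3(BJ)/def2-SVP in the gas phase raises the barrier, counted from the separated molecules, by 1.3 kcal/mol. Next comes the free energy, where the calculation yields a barrier in free energy (harmonic, 1 atm) above the separated molecules at ωB97M-V/def2-TZVP//B3LYP-D3(BJ)/def2-SVP in the gas phase that comes to 27.8 kcal/mol. With the low modes treated differently the same saddle point shows a barrier in free energy (low modes after Grimme, 1 atm) above the separated molecules at ωB97M-V/def2-TZVP//B3LYP-D3(BJ)/def2-SVP in the gas phase that comes to 27.9 kcal/mol. Changing the standard state leads to a barrier in free energy (harmonic, 1 M) above the separated molecules at ωB97M-V/def2-TZVP//B3LYP-D3(BJ)/def2-SVP in the gas phase that comes to 25.9 kcal/mol.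

Finally the starting point of the count. The two partners form a complex, and from there the computed climb is a barrier in electronic energy above the complex of the two partners at ωB97M-V/def2-TZVP//B3LYP-D3(BJ)/def2-SVP in the gas phase that comes to 15.6 kcal/mol. For the geometry level, counted from the complex of the two partners the barrier in electronic energy at B3LYP-D3(BJ)/def2-SVP in the gas phase is 6.0 kcal/mol higher than counted from the separated molecules. The depth of the complex is no sharp number here: in a double-zeta basis close partners borrow each other's basis functions, and that lowers both the complex and the transition state by a few kcal/mol against the separated molecules.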